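The forecaster could see the drawn structures, the bonds that change, the level and the medium, and it could see nothing of the calculation's numbers. The step in view is `C[S:2]CC1CC1.C[CH2:9][Br:3]>>C[S@+:2](CC1CC1)[CH2:9]C.[Br-:3]`. The step drawn here, read from left to right, is a bimolecular alkylation of a sulfide by an alkyl halide to a sulfonium salt. Partner A is `C[S:2]CC1CC1`, which bears S2, and partner B is `C[CH2:9][Br:3]`, which bears Br3 and C9.

In partner A, S2 carries a methyl group and a cyclopropylmethyl group. In partner B, C9 is a methylene carbon that bears a methyl group and Br3. Both partners are neutral as drawn, while the product side pairs a cation with a bromide anion. S2-C9 forms and C9-Br3 breaks, and S2 ends up bearing three carbon groups and a positive formal charge.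

The forecaster reasoned that sulfur would attack C9 from the side opposite Br3. The forecaster judged that the groups on sulfur would leave its lone pair free to attack. The forecaster thought sulfur a soft and polarizable attacker that would suit a primary bromide. The forecaster assumed that the methyl group on C9 would add slightly to the climb and would leave the rear of the carbon open. Bromide should be a good leaving group. The forecaster concluded from these features that a single figure could be named for the barrier. For the transition state, the forecaster expected S2-C9 to be partly formed and still longer than in the sulfonium product. The forecaster expected C9-Br3 to be stretched beyond its length in partner B. The forecaster concluded that neither bond forming nor bond breaking would dominate, and it judged that the transition state should be central.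

Now the calculation. Unless something else is named, an energy here is an electronic energy at ωB97M-V/def2-TZVP on geometries from B3LYP-D3(BJ)/ma-def2-SVP (with p functions on hydrogen) in a conductor-like polarizable continuum model of acetonitrile, and a barrier is counted from the separated molecules; the geometries were optimised in that medium too. For the step as a whole, the calculation has a reaction energy in electronic energy between the separate, relaxed molecules of the two sides at ωB97M-V/def2-TZVP//B3LYP-D3(BJ)/ma-def2-SVP (with p functions on hydrogen) in a conductor-like polarizable continuum model of acetonitrile that comes to -8.3 kcal/mol. The height of the saddle point comes next. In the calculation, keeping the structures of the saddle point and of the minima on both sides as B3LYP-D3(BJ)/ma-def2-SVP (with p functions on hydrogen) gave them, the barrier in electronic energy above the separated molecules in a conductor-like polarizable continuum model of acetonitrile is 11.8 kcal/mol at B3LYP-D3(BJ)/ma-def2-SVP (with p functions on hydrogen), 18.2 kcal/mol at M06-2X/def2-TZVP, 14.9 kcal/mol at PBE0-D3(BJ)/def2-TZVP, 18.8 kcal/mol at ωB97X-D/def2-TZVP and 18.1 kcal/mol at ωB97M-V/def2-TZVP. The blind forecast of 22.0 kcal/mol for the barrier in electronic energy above the separated molecules at ωB97M-V/def2-TZVP//B3LYP-D3(BJ)/ma-def2-SVP (with p functions on hydrogen) in a conductor-like polarizable continuum model of acetonitrile was 3.9 kcal/mol too high.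

The climb also divides between the partners: the 0.3 kcal/mol of electronic energy to distort partner A, the 21.4 kcal/mol of electronic energy to distort partner B and the electronic interaction energy of -9.9 kcal/mol between them add up to the barrier of 11.8 kcal/mol in electronic energy above the separated molecules at B3LYP-D3(BJ)/ma-def2-SVP (with p functions on hydrogen) in a conductor-like polarizable continuum model of acetonitrile. Among the frontier orbitals, the gap from the HOMO of partner B to the LUMO of partner A at B3LYP-D3(BJ)/ma-def2-SVP (with p functions on hydrogen), 8.0 eV, is larger than the gap from the HOMO of partner A to the LUMO of partner B at B3LYP-D3(BJ)/ma-def2-SVP (with p functions on hydrogen), 5.7 eV. On the effect of the continuum, going from the gas phase to a conductor-like polarizable continuum model of acetonitrile at B3LYP-D3(BJ)/ma-def2-SVP (with p functions on hydrogen), both on the geometries optimised in a conductor-like polarizable continuum model of acetonitrile, in electronic energy, lowers the barrier, counted from the separated molecules, by 9.6 kcal/mol.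

The geometry of the path is the next question. Along the path the bonds change in one stage. The optimised saddle point has S2-C9 measuring 2.53 Å at the transition state, set against S2-C9 measuring 1.83 Å at the product end of the path. The blind forecast of 2.38 Å for S2-C9 at the transition state was 0.15 Å too short, which counts as a hit. The bond that breaks starts from C9-Br3 measuring 2.00 Å at the reactant end of the path and arrives at C9-Br3 measuring 2.55 Å at the transition state. The forecast of 2.42 Å for C9-Br3 was 0.13 Å too short, which counts as a hit.

Charges and bond orders describe the same structure in another way. The bond orders are of Wiberg's kind, in the IAO basis and the charges are IAO charges, at B3LYP-D3(BJ)/ma-def2-SVP (with p functions on hydrogen). The bromine atom goes from a charge of -0.16 e on Br3 at the reactant end of the path to a charge of -0.65 e on Br3 at the transition state. The sulfur atom goes from a charge of 0.02 e on S2 at the reactant end of the path to a charge of 0.24 e on S2 at the transition state. Between the partners, partner A has given up 0.30 e of charge at the transition state, and partner B has taken up 0.30 e of charge at the transition state.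

The saddle point carries a bond order of 0.37 for S2-C9 at the transition state and a bond order of 0.44 for C9-Br3. Measured against the two ends of the path, S2-C9 has made 38% of its change in bond order, and C9-Br3 has made 55% of its change in bond order. On average the two forming and breaking bonds stand at 47% of their change in bond order. The same structure has a synchronicity of 0.83 at the transition state. The blind forecast that the transition state would be central holds: the transition state is central.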